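In `C[C:7]1=[C:5](c2ccoc2)[O:1][C:6](=[O:3])[C:9]1=[O:4]>>C[C:7]([C:5](c1ccoc1)=[O:1])=[C:9]=[O:4].[C-:6]#[O+:3]`, what has to happen at O1-C6 and C6-C9, the two bonds I see changing?

As drawn, from left to right, this step is a loss of carbon monoxide from a furan-2,3-dione to an alpha-oxoketene.

Start with those two bonds: O1-C6 and C6-C9 both break, and neither product holds a bond between atoms that are unbonded in the reactant. The reactant `C[C:7]1=[C:5](c2ccoc2)[O:1][C:6](=[O:3])[C:9]1=[O:4]` is a five-membered ring of four carbons and one oxygen, and two neighbouring ring carbons each carry a carbonyl oxygen. C6 bears O3 and is bonded to the ring oxygen O1 and to C9, which bears O4. With O1-C6 and C6-C9 broken, C6 leaves the ring with O3 as `[C-:6]#[O+:3]`, carbon monoxide, drawn with a triple bond, a negative formal charge on C6 and a positive one on O3. The other product, `C[C:7](=[C:9]=[O:4])[C:5](=[O:1])c1ccoc1`, is an open chain. In it O1-C5 rises to a double bond, and C5 is a ketone carbon. C7-C5 drops to a single bond and C9-C7 rises to a double bond. C9 is the ketene carbon, doubly bonded to C7 and to O4. C7 carries a methyl group, and C5 carries a furan ring, joined through a ring carbon two bonds from the furan oxygen.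

Reaction energies are differences between the separate, relaxed molecules of the two sides; one set of geometries, optimised at B3LYP-D3(BJ)/def2-SVP, serves both levels; all energies are electronic energies in the gas phase. This step's reaction energy is 26.0 kcal/mol at B3LYP-D3(BJ)/def2-SVP and 19.1 kcal/mol at B3LYP-D3(BJ)/def2-TZVP: a shift of -6.9 kcal/mol. In this class, with 350 steps counted, the median shift is -6.6 kcal/mol, with eight of ten between -7.7 kcal/mol and -6.1 kcal/mol; among those counted, this step lies inside that span. On a further step of the class, the class's rule gives that step's reaction energy at B3LYP-D3(BJ)/def2-TZVP as the one at B3LYP-D3(BJ)/def2-SVP less 6.6 kcal/mol; 1.1 kcal/mol is the margin (how far that span reaches from its median); such a margin covers the move from one level to the other and says nothing of the error left at the second. Worked on this step, 26.0 kcal/mol less 6.6 kcal/mol makes 19.4 kcal/mol, where B3LYP-D3(BJ)/def2-TZVP gives 19.1 kcal/mol; the difference, 0.3 kcal/mol, is inside the margin.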